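`[BH3-:6][NH3+:7].C[C:8](CC1OCCO1)=[O:4]>>[BH2:6][NH2:7].C[C@@H:8](CC1OCCO1)[OH:4]`

`[BH3-:6][NH3+:7].C[C:8](Cc1ccccn1)=[O:4]>>[BH2:6][NH2:7].C[C@H:8](Cc1ccccn1)[OH:4]`

Taken from left to right as drawn, the one reaction is a transfer of two hydrogens from an amine borane to a carbonyl group and so is the other.

One group separates the two structures: the 1,3-dioxolan-2-yl member carries a five-membered ring with two oxygens, and the 2-pyridyl member carries a six-membered pyridine ring in its place. The left-hand side of each reaction holds two molecules: the amine borane, with formal charges on B6 and N7, and a ketone, whose carbonyl carbon C8 bears a methyl group and a methylene carbon. The right-hand side also holds two molecules: the uncharged boron-nitrogen compound left by the loss of H7 and H6, and a secondary alcohol. In both reactions, the right-hand side has the new bonds H7-O4 and H6-C8. H7-N7 and B6-H6 are lost, and C8-O4 drops to a single bond. The changed group stands on the methylene carbon joined to C8, in the ketone and in the alcohol. It stands on no atom whose bonds change and next to none, with that methylene carbon between the group and C8. The point of attachment is the ring carbon between the two oxygens in the 1,3-dioxolan-2-yl member, and the ring carbon beside the ring nitrogen in the 2-pyridyl member.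

Both reaction energies are defined alike: the difference between the separate, relaxed molecules of the two sides, with the left-hand side subtracted; lower means further towards the negative; at 1.0 kcal/mol or less apart, two reaction energies are too close to call; the reaction energies compared are electronic ones, from the single level B3LYP-D3(BJ)/def2-SVP; the structures of reactants and products were optimised once, in the gas phase, and both media use them.

In the gas phase the reaction energy of the 1,3-dioxolan-2-yl member is -21.0 kcal/mol and that of the 2-pyridyl member -22.6 kcal/mol; the difference comes to 1.6 kcal/mol, and the lower value belongs to the 2-pyridyl member.

In a conductor-like polarizable continuum model of acetonitrile the 1,3-dioxolan-2-yl member shows a reaction energy of -9.5 kcal/mol, the 2-pyridyl member one of -11.1 kcal/mol: a difference of 1.6 kcal/mol, and the 2-pyridyl member lies lower.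

Subtracting the 1,3-dioxolan-2-yl member's reaction energy from the 2-pyridyl member's gives the energy of a formal exchange: the 2-pyridyl member's reaction forwards, the 1,3-dioxolan-2-yl member's backwards.

On going from the gas phase to the conductor-like model of acetonitrile the reaction energy of the 1,3-dioxolan-2-yl member shifts by +11.5 kcal/mol, the one of the 2-pyridyl member by +11.5 kcal/mol; the difference is -1.6 kcal/mol both times: unchanged to the tenth.

For this class the count runs over 271 pairs, which draw on 249 reactions: one reaction energy shifts by 10.4 kcal/mol and a pair's difference by 0.6 kcal/mol (median sizes); in eight pairs out of ten the difference changes by 1.3 kcal/mol at most; a lower member can be named in the gas phase in 198 pairs: in the conductor-like model of acetonitrile the same member is lower in 183, the other in 1, and the call is too close in 14; this pair is part of that count.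

On a further pair from this class, the difference in the gas phase serves as the estimate in the conductor-like model of acetonitrile, to within 1.3 kcal/mol eight times out of ten; in 183 of the 198 ranked pairs the lower member stays the same; for a single reaction energy the median shift is 10.4 kcal/mol, two times the difference's 0.6 kcal/mol or more; the accuracy of the continuum model is not what these counts test.

The rule holds exactly here: the difference is the same to the tenth at both settings; the 2-pyridyl member stays the lower member, in the gas phase and in the conductor-like model of acetonitrile.

How often such an estimate holds was counted on some computed cases of the class; for further cases it may hold less often.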